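`O=[C:9]1[C@H:7]2[C@@H](c3ccc(C(F)(F)F)cc3)C[C@H:3]([CH:1]=[CH:4]2)[O:2]1>>O=[C:9]=[O:2].FC(F)(F)c1ccc([C@H]2C[CH:3]=[CH:1][CH:4]=[CH:7]2)cc1`

`CC(=O)O[C@H]1C[C@@H:3]2[CH:1]=[CH:4][C@H:7]1[C:9](=O)[O:2]2>>O=[C:9]=[O:2].CC(=O)O[C@H]1C[CH:3]=[CH:1][CH:4]=[CH:7]1`

Taken from left to right as drawn, each of the two reactions is a retro-Diels-Alder loss of carbon dioxide from the bicyclic adduct of a 2-pyrone and an alkene.

One swap separates the two: the 4-(trifluoromethyl)phenyl group of the 4-(trifluoromethyl)phenyl member is an acetoxy group in the acetoxy member, attached through its ester oxygen. Left-hand side, in each member: one bicyclic molecule with bridgeheads C3 and C7 and three bridges between them. One bridge is the doubly bonded pair C1 and C4. One is the ester unit O2 and C9, with a carbonyl oxygen on C9. One is a pair of saturated carbons. Right-hand side, in each member: two molecules. Carbon dioxide holds C9, O2 and the carbonyl oxygen. A six-membered carbon ring holds C3, C1, C4, C7 and the two saturated carbons. Bond changes, the same in both members: C7-C9 breaks and C3-O2 breaks. C4-C1 drops to a single bond. C7-C4 rises to a double bond, C1-C3 rises to a double bond, and O2-C9 rises to a double bond. Left-hand side, the swapped group stands on the saturated carbon bonded to C7: next to an atom whose bonds change, and on none of those atoms. Right-hand side, it stands on that carbon in the six-membered ring, still next to C7.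

The level B3LYP-D3(BJ)/def2-SVP and the gas phase are common to the four reaction energies; a difference of 1.0 kcal/mol or less is too close to call; above that, the lower reaction energy is the more negative or less positive one; a reaction energy is, for both members, the difference between the separate, relaxed molecules of the two sides, left-hand side subtracted from right-hand side; structures are not part of the comparison: reactants and products are those of B3LYP-D3(BJ)/def2-SVP, and so are the harmonic frequencies; the conditions behind a free energy are an ideal gas at 1 atm for each molecule, and 298.15 K; one molecule ends as two in both reactions: translation and rotation are gained at the cost of vibration, a gain of entropy that the free energy counts and the electronic energy does not. In electronic energy the 4-(trifluoromethyl)phenyl member shows a reaction energy of -3.5 kcal/mol, the acetoxy member one of -3.1 kcal/mol; the two differ by 0.4 kcal/mol: too close to call. In free energy the reaction energy of the 4-(trifluoromethyl)phenyl member is -19.9 kcal/mol and that of the acetoxy member -18.6 kcal/mol; the 4-(trifluoromethyl)phenyl member's reaction energy is the lower of the two, by 1.3 kcal/mol. On paper, the acetoxy member's reaction forwards and the 4-(trifluoromethyl)phenyl member's backwards add up to an exchange, whose energy is the acetoxy member's reaction energy less the 4-(trifluoromethyl)phenyl member's. On going from electronic energy to free energy the reaction energy of the 4-(trifluoromethyl)phenyl member shifts by -16.4 kcal/mol, the one of the acetoxy member by -15.5 kcal/mol; the difference was +0.4 kcal/mol and becomes +1.3 kcal/mol: a change of 0.9 kcal/mol. From 109 reactions of this class 107 pairs were formed and counted: by size, reaction energies shift by 15.3 kcal/mol in the median and differences change by 0.3 kcal/mol; eight in ten differences change by no more than 0.8 kcal/mol; of 50 pairs with a lower member in electronic energy, that member is still the lower in free energy in 47, the other one in none, and the call is too close in 3; the pairs counted for the class include this pair. For a pair of the class that was not counted, the difference in electronic energy is kept as the estimate in free energy, with 0.8 kcal/mol either way covering eight cases out of ten; the lower member stays the lower in 47 of 50 pairs that can be ranked; a difference changes by 0.3 kcal/mol in the median, a reaction energy on its own shifts by 15.3 kcal/mol: at least twice as much; what is measured is the change of the kind of energy, not the error of the harmonic treatment. Carried over unchanged, this pair's difference would be off by 0.9 kcal/mol, outside the 0.8 kcal/mol allowed; no ranking can be given in electronic energy; in free energy the 4-(trifluoromethyl)phenyl member is the lower.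

How often such an estimate holds was counted on some computed cases of the class; for further cases it may hold less often.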